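One group separates these two reactions. The fluoro member starts from the aldehyde `O=CCF`, and the difluoromethyl member starts from the aldehyde `O=CCC(F)F`; the partner in both is the chlorine-bearing diene `ClC1=CC=CC1`. The two steps are drawn as `Cl[C:3]1=[CH:4][CH:6]=[CH:1]C1.FC[CH:5]=[O:9]>>FC[C@H:5]1[C@@H:1]2C[C@@:3](Cl)([CH:4]=[CH:6]2)[O:9]1` and `Cl[C:3]1=[CH:4][CH:6]=[CH:1]C1.FC(F)C[CH:5]=[O:9]>>FC(F)C[C@@H:5]1[C@H:1]2C[C@:3](Cl)([CH:4]=[CH:6]2)[O:9]1`.

Reading the labels, C1-C5 forms between a diene terminus and the aldehyde carbon, while C3-O9 forms between the chlorine-bearing carbon and the carbonyl oxygen. C5-O9 drops to a single bond, and so do C1-C6 and C4-C3, while C6-C4 rises to a double bond. The fluoro group and the difluoromethyl group each stand on the carbon attached to C5, next to an atom that gains a bond. Neither group stands on a reacting atom.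

Two questions are open. What does the exchange of one group for the other do to the barrier? And what, if anything, changes in the new bonds at the transition state?

Energies are given in electronic energy at ωB97M-V/def2-TZVP//B3LYP-D3(BJ)/def2-SVP in the gas phase and a barrier is counted from the separated molecules, unless something else is named. In the calculation, going from the fluoro member to the difluoromethyl member raises the barrier in electronic energy above the separated molecules at ωB97M-V/def2-TZVP//B3LYP-D3(BJ)/def2-SVP in the gas phase by 2.7 kcal/mol, from 16.2 kcal/mol to 18.9 kcal/mol.

The transition state of each member is endo. The charges are IAO charges and the bond orders are of Wiberg's kind, in the IAO basis, at B3LYP-D3(BJ)/def2-SVP. The changed group stands beside C5. The bond to examine is the one that C5 makes, C1-C5; then comes C3-O9. How long is each of them in the two members, and what charge sits on the atoms that they join? For these distances and charges, the two members are about the same in the C1-C5 distance, the C3-O9 distance, the charge on C1, the charge on C3, the charge on C5 and the charge on O9, all at the transition state.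

Within each member, which of the two new bonds has come further? At the transition state of the fluoro member, C1-C5 is further along than C3-O9, and at the transition state of the difluoromethyl member, C1-C5 is further along than C3-O9.

Where does the saddle point stand on the path between the two ends? Here, the transition state is central in both members.

The path ends at the ring-closed products, and the question there is how the two members compare in reaction energy. For the two ends of the step, the reaction energy in electronic energy between the separate, relaxed molecules of the two sides at ωB97M-V/def2-TZVP//B3LYP-D3(BJ)/def2-SVP in the gas phase for the fluoro member, -15.6 kcal/mol, and that for the difluoromethyl member, -14.8 kcal/mol, are about the same.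

A second comparison of the barriers remains: the barrier in electronic energy above the separated molecules at B3LYP-D3(BJ)/def2-SVP in the gas phase for the fluoro member, 12.1 kcal/mol, is lower than that for the difluoromethyl member, 14.3 kcal/mol.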